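In `CC(C)[N:6]=[N+:5]=[N-:2].COC[C:1]#[N:3]>>COC[c:1]1[n:6](C(C)C)[n:5][n:2][n:3]1`, an isopropyl group sits on N6, the nitrogen at one end of the azide chain N6-N5-N2, and a methoxymethyl group sits on C1, the carbon of the cyano group. The step drawn here, read from left to right, is a 1,3-dipolar cycloaddition of an organic azide to a cyano group. The left side holds two molecules. One is isopropyl azide, a chain of three nitrogens with a formal positive charge on the central N5 and a formal negative charge on the terminal N2. The other is methoxyacetonitrile, in which a methylene carbon joins C1 to the ether oxygen and C1 is triply bonded to N3. The right side holds one molecule, a tetrazole, with a ring of five atoms that runs from C1 through N6, N5, N2 and N3 back to C1; it carries no formal charge. N6-C1 is a new bond, between the cyano carbon and the nitrogen bearing the isopropyl group. N2-N3 is the other new bond, and it joins two nitrogens that bear no substituent. No bond between the labelled atoms is gone. C1-N3, triple in the nitrile, is drawn as a ring bond of the tetrazole, as are N6-N5 and N5-N2, both double in the azide. All energies are electronic energies in the gas phase; one set of geometries, optimised at B3LYP-D3(BJ)/def2-SVP, serves both levels; each reaction energy is taken between the separate, relaxed molecules of the two sides. This step's reaction energy is -29.5 kcal/mol at B3LYP/def2-SVP and -36.2 kcal/mol at B3LYP-D3(BJ)/def2-SVP: the reaction energy shifts by -6.7 kcal/mol. In this class, with 31 steps counted, the same change of level shifts the reaction energy by -6.8 kcal/mol in the median, by -8.5 kcal/mol to -5.7 kcal/mol in eight of ten; this step is not among those counted; it lies inside that span. Given a further step of the class, take 6.8 kcal/mol off the value at B3LYP/def2-SVP, and the result estimates that step's reaction energy at B3LYP-D3(BJ)/def2-SVP; 1.7 kcal/mol is the margin (how far that span reaches from its median); it is the shift's spread that the margin measures: how near either level comes to the true value is another matter. Worked on this step, -29.5 kcal/mol less 6.8 kcal/mol makes -36.3 kcal/mol; the value computed at B3LYP-D3(BJ)/def2-SVP is -36.2 kcal/mol, 0.1 kcal/mol away, inside the margin; if the 6.8 kcal/mol is left out, the gap comes to 6.7 kcal/mol.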